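`C1[N:7]([NH2:13])[CH:4]1[CH:1]=[O:2]>>[H]/[N:13]=[N:7]\C/[CH:4]=[CH:1]\[OH:2]` is the first reaction and `O=C=[N:6][N+:3]#[C-:5]>>O=C=[N:6][C:5]#[N:3]` is the second reaction. When the ring opening of an amino aziridine aldehyde, with its hydrogen shift, is set against the turn of an isocyano group into a cyano group on an isocyanate nitrogen, how far does the gap between their barriers move on going from electronic energy to free energy?

Start with the first reaction. The reactant `C1[N:7]([NH2:13])[CH:4]1[CH:1]=[O:2]` is an aziridine: a ring of three atoms made of the nitrogen N7, the carbon C4 and an unlabelled methylene carbon. N7 carries an amino group whose nitrogen is N13, and H13 is one of the two hydrogens on it. C4 carries an aldehyde group, with C1 the carbonyl carbon and O2 the oxygen. I read it as a hydrazine and an aldehyde built into one molecule, and the chain H13, N13, N7, C4, C1, O2 runs from the hydrogen to the oxygen. One bond forms and two break. O2-H13 forms, N13-H13 breaks, and C4-N7 breaks, which opens the aziridine. The rest is a reshuffle that the drawings show plainly: N7-N13 rises to a double bond, C1-C4 rises to a double bond, and C1-O2 drops to a single bond. At the saddle point the reacting atoms form a ring of six atoms: H13, N13, N7, C4, C1 and O2. The product `[H]/[N:13]=[N:7]\C/[CH:4]=[CH:1]\[OH:2]` is an open chain. At one end sits a diazene unit, N13 doubly bonded to N7 and still holding its other hydrogen. At the other end sits an enol, with O2 now bearing the former H13 and C1 doubly bonded to C4. The methylene carbon that was in the ring links N7 to C4. The amino group, the aldehyde and the ring are gone.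

Now the second reaction. The reactant `O=C=[N:6][N+:3]#[C-:5]` has five atoms and not one hydrogen. It is an isocyanate whose nitrogen, N6, carries an isocyano group attached through N3. N3 is drawn with a formal positive charge and the terminal carbon C5 with a formal negative one. N6-C5 forms and N6-N3 breaks. The two-atom unit ends up attached by its other end. N3 and C5 are drawn triply bonded on both sides of the arrow. In the product `O=C=[N:6][C:5]#[N:3]` N6 holds a cyano group through C5, N3 is the terminal atom, and the formal charges are gone. The isocyanate part, oxygen, carbon and N6, is drawn the same at start and end.

Side by side, the drawings have things in common. Each product is an isomer of its reactant. In each, a nitrogen gives up a bond to a neighbour and the skeleton is reconnected. The differences are many. One molecule has a ring to open; the other is a chain throughout. One moves a hydrogen across to an oxygen and shifts three bond orders along the way; the other moves a two-atom unit and leaves the rest of the drawing untouched. One has neutral atoms on both sides of the arrow; the other starts with a pair of formal charges and ends with none. One ends with an enol and a diazene that were absent at the start; the other trades an isocyano group for a cyano group.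

Read off the two drawings, one or more of the bonds that form or break in the first reaction end at a hydrogen atom, in the second reaction none does; both start from one molecule and end as one.

All barriers here stand at ωB97M-V/def2-TZVP on geometries from B3LYP-D3(BJ)/def2-SVP in the gas phase; each barrier is counted from the minimum at the reactant end of the path. Zero-point and thermal terms come from a frequency calculation at B3LYP-D3(BJ)/def2-SVP, at 298.15 K. The barrier of the first reaction, kind by kind, in kcal/mol: 29.0 (electronic energy), 26.4 (with zero-point energy), 26.0 (enthalpy), 26.8 (free energy, harmonic, 1 atm), 26.8 (free energy, low modes after Grimme, 1 M). The second reaction's barrier in kcal/mol: electronic energy 31.8; with zero-point energy 29.8; enthalpy 29.8; free energy (harmonic, 1 atm) 29.5; free energy (low modes after Grimme, 1 M) 29.5. From 1 atm to 1 M neither free-energy barrier moves: in each reaction one species becomes one saddle point. What is left of the last step once the standard state is set aside, 0.0 in the first reaction and 0.0 kcal/mol in the second, is the low modes' treatment after Grimme.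

For the hydrogen shift with ring opening and the isocyano-to-cyano turn, adding zero-point energy moves the first reaction's barrier by -2.6 and the second reaction's by -2.0 kcal/mol: the first reaction's step is the lower by 0.6 kcal/mol. N13-H13, which breaks, is one of six bonds to hydrogen drawn in the amino aziridine aldehyde, and the first reaction has six modes above 2,500 cm-1 in the reactant and five at the saddle point; the second has none and none. In the calculation, of the two zero-point steps the modes above 2,500 cm-1 give -5.3 in the first reaction and 0.0 kcal/mol in the second, 5.3 kcal/mol apart, the lower in the first reaction; all other modes together give +2.7 in the first and -2.0 kcal/mol in the second. The zero-point step is the lower where a hydrogen is among the atoms whose bonds form or break, as in 79 of 100 pairs of this kind. For the transfer of H13 from N13 to O2 there is a family to set it beside: among the 320 reactions from one molecule, where a hydrogen goes from nitrogen to oxygen, the zero-point step has a median of -3.6 and its first and last tenth at -4.7 and -2.2 kcal/mol: the first reaction's, -2.6 kcal/mol, lies between these two tenths. The hydrogen-free swap at N6 has a family as well: among the 5,257 reactions from one molecule with no hydrogen among the atoms whose bonds form or break the zero-point step has a median of -1.9 and its first and last tenth at -3.3 and -0.8 kcal/mol: the second reaction's, -2.0 kcal/mol, lies between these two tenths. As for the ring opening set against the isocyano rearrangement, counted as the first reaction's barrier less the second's, the gap is -2.8 kcal/mol in electronic energy and -2.7 kcal/mol in free energy (low modes after Grimme, 1 M): it has moved by no more than 1.0 kcal/mol.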